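`C[N-:2][N+:9]#[C:5]C(F)(F)F.COC(C[C:4]#[CH:1])OC`

Methyl sits on N2 and trifluoromethyl on C5, the two ends of the chain N2, N9, C5, in `C[N-:2][N+:9]#[C:5]C(F)(F)F.COC(C[C:4]#[CH:1])OC>>COC(C[c:4]1[n:2](C)[n:9][c:5](C(F)(F)F)[cH:1]1)OC`. The step drawn here, read from left to right, is a 1,3-dipolar cycloaddition of a nitrile imine to an alkyne. In the nitrile imine `C[N-:2][N+:9]#[C:5]C(F)(F)F`, N2 carries a formal negative charge and N9 a formal positive charge, and a triple bond joins N9 to C5, which bears no hydrogen. The partner `[CH:1]#[C:4]CC(OC)OC` is a terminal alkyne: C1 bears a hydrogen, and C4 bears a methylene group joined to a carbon with two methoxy groups and one hydrogen, a dimethyl acetal. Two bonds form: C5-C1 forms between the carbon end of the chain and the hydrogen-bearing alkyne carbon, and N2-C4 forms between the nitrogen end and the alkyne carbon with the methylene group. The product `COC(C[c:4]1[cH:1][c:5](C(F)(F)F)[n:9][n:2]1C)OC` is a neutral pyrazole, a ring of five atoms running C4, N2, N9, C5, C1. In a Kekulé drawing of it, C5-N9 and C1-C4, both triple bonds in the reactants, are double bonds. The methyl and methylene groups stand on the neighbours N2 and C4, and C1, the one ring carbon with a hydrogen, separates C4 from C5. Barriers are heights above the separated molecules; one level serves throughout, B3LYP-D3(BJ)/def2-SVP, and the energies are electronic; every structure stays as optimised in the gas phase; a solvent model changes the energy alone. This step's barrier stands at 3.1 kcal/mol in the gas phase and at 4.5 kcal/mol in a conductor-like polarizable continuum model of toluene: the change of medium shifts the barrier by +1.4 kcal/mol. With 341 steps of this class counted, the shift of the barrier has +1.2 kcal/mol as its median and +0.8 kcal/mol to +1.7 kcal/mol as the span of eight in ten; this step is one of the counted; it lies within that span. Where a further step of this class comes in, add 1.2 kcal/mol to the value in the gas phase, and the result estimates that step's barrier in the conductor-like model of toluene, the margin being 0.5 kcal/mol, the farthest that the span runs from its median; what the margin covers is the shift's spread among the counted steps, not a model's error. On the present step 3.1 kcal/mol plus 1.2 kcal/mol comes out at 4.3 kcal/mol, while the conductor-like model of toluene gives 4.5 kcal/mol; the gap, 0.2 kcal/mol, lies inside the margin; had nothing been added, 1.4 kcal/mol would lie between the two.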